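`CC(=O)O[C:1]([CH:9]=[CH2:5])=[CH2:3].O=C[C:7](Cl)=[CH2:8]`

Bonds to make: C5-C7 forms and C3-C8 forms, two new carbon-carbon single bonds. No bond breaks outright. C9-C1 rises to a double bond. C5-C9 drops to a single bond, C1-C3 drops to a single bond, and C7-C8 drops to a single bond. The whole change, with the reacting atoms labelled, is `CC(=O)O[C:1]([CH:9]=[CH2:5])=[CH2:3].O=C[C:7](Cl)=[CH2:8]>>CC(=O)O[C:1]1=[CH:9][CH2:5][C@@:7](Cl)(C=O)[CH2:8][CH2:3]1`.

The diene is `CC(=O)O[C:1]([CH:9]=[CH2:5])=[CH2:3]`. Note for later: its carbon chain runs C3, C1, C9, C5. C3 and C5 are the two methylene ends, and C9 carries one hydrogen. C1 is the inner carbon with the substituent, an acetoxy group attached through its oxygen. That ester group is the one substituent on the chain, and it sits right next to C3, one of the atoms that gains a new partner.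

The dienophile is `O=C[C:7](Cl)=[CH2:8]`. Its reacting pair is C7 and C8. C7 carries both substituents, a chlorine and a formyl group, and C8 is a plain methylene end. Both groups therefore sit directly on a reacting atom.

The product is `CC(=O)O[C:1]1=[CH:9][CH2:5][C@@:7](Cl)(C=O)[CH2:8][CH2:3]1`, a cyclohexene. Going round the ring of six carbons: C1, C9, C5, C7, C8, C3. The acetoxy group stays on C1, which is now an alkene carbon of the ring, and C9 is its alkene partner, still with its one hydrogen. C5, C8 and C3 are ring methylenes. C7 keeps the chlorine and the formyl group, has no hydrogen, and is the stereocentre of the product, with the configuration as drawn. C1 and C7 face each other across the ring, with two ring atoms between them on either side. The ester and the aldehyde group come through intact.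

The transition state in these notes is the exo one, with the diene s-cis, and its reacting atoms form a ring of six atoms.

This reaction's class has a card, which rests on 38 reactions of our own computing; each is, as drawn, a Diels-Alder reaction, and has a path that joins its two ends; all of them are computed here along the path that puts the dienophile's carbonyl, cyano or nitro group exo (away from the diene's inner carbons) and places the carbon that bears it 1,4 to the diene's substituted carbon on the new ring, and pair a 2-substituted open-chain diene with a 1,1-disubstituted alkene. At ωB97M-V/def2-TZVP//B3LYP-D3(BJ)/def2-SVP in the gas phase, all energies are electronic; a barrier counts from the separated molecules. The card's median barrier is 16.8 kcal/mol, and eight of ten of its barriers lie between 14.9 kcal/mol and 18.5 kcal/mol. As an estimate for a member left out, the median of the others has a mean absolute error of 1.4 kcal/mol; for 82% of the members it lies within two kcal/mol. This reaction's own estimate, made without it, is 17.0 kcal/mol. The barrier from the calculation itself is 14.8 kcal/mol. This barrier lies at the lower edge of the span in which eight of ten of the card's barriers lie. At 2.2 kcal/mol too high, the estimate's miss is larger than the card's mean error of 1.4 kcal/mol. At the saddle point, for C5-C7 the card's middle eight tenths run from 2.51 Å to 2.79 Å, the card's estimate is 2.61 Å, the calculated length 2.77 Å; for C3-C8 the card's middle eight tenths run from 1.99 Å to 2.09 Å, the card's estimate is 2.04 Å, the calculated length 1.98 Å. Judged by how far the bond changes have come, the transition state is early.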